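Start with what the drawing shows you: `C[C:8](=[O:10])[C:5](c1ccccn1)=[C:2]=[O:7].[CH:3]#[CH:1]>>C[c:8]1[o:10][cH:3][cH:1][c:2](=[O:7])[c:5]1-c1ccccn1`. On the left, C8 carries a methyl group and the carbonyl oxygen O10. Next to it, C5 bears a pyridine ring and is double-bonded to C2, the central ketene carbon, which holds O7. The partner is acetylene: C1 and C3 each carry one hydrogen. Which bonds must form? O10-C3 forms at one end, and C2-C1 forms at the other. The product has a six-membered ring holding one oxygen, with the methyl group and the pyridine ring still in place. The step drawn here, read from left to right, is a [4+2] cycloaddition of an alpha-oxoketene with an alkyne to a 4H-pyran-4-one.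

How high would you put the climb from these drawings? The forecaster reasoned that the oxoketene should react through a concerted path with little twisting. The forecaster thought acetylene a poor partner that would have to bend considerably, with no activating group to help. The pyridine ring was thought to sit away from the new bonds; it should shift the barrier only modestly. And the energy of the whole step? The forecaster expected a downhill step. It reasoned that the cumulated ketene would be consumed and that two new sigma bonds and a delocalized ring would replace the pi bonds.

Now you need numbers, and a convention for them. What follows is electronic energy at ωB97M-V/def2-TZVP on geometries from B3LYP-D3(BJ)/def2-SVP in the gas phase wherever nothing else is named, with each barrier counted from the separated molecules. The calculation finds a barrier of 26.4 kcal/mol in electronic energy above the separated molecules at ωB97M-V/def2-TZVP//B3LYP-D3(BJ)/def2-SVP in the gas phase. The blind forecast of 22.0 kcal/mol for the barrier in electronic energy above the separated molecules at ωB97M-V/def2-TZVP//B3LYP-D3(BJ)/def2-SVP in the gas phase was 4.4 kcal/mol too low.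

What happens when you leave the bare electronic energy? Zero-point energy is the vibrational energy that a molecule keeps even in its lowest state. Next comes a barrier of 27.5 kcal/mol in electronic energy with zero-point energy above the separated molecules at ωB97M-V/def2-TZVP//B3LYP-D3(BJ)/def2-SVP in the gas phase. Enthalpy brings a barrier of 26.5 kcal/mol in enthalpy above the separated molecules at ωB97M-V/def2-TZVP//B3LYP-D3(BJ)/def2-SVP in the gas phase. Moving on, you meet a barrier of 37.7 kcal/mol in free energy (harmonic, 1 atm) above the separated molecules at ωB97M-V/def2-TZVP//B3LYP-D3(BJ)/def2-SVP in the gas phase. Treat the low modes differently and you have a barrier of 38.0 kcal/mol in free energy (low modes after Grimme, 1 atm) above the separated molecules at ωB97M-V/def2-TZVP//B3LYP-D3(BJ)/def2-SVP in the gas phase. Change the standard state and you reach a barrier of 35.8 kcal/mol in free energy (harmonic, 1 M) above the separated molecules at ωB97M-V/def2-TZVP//B3LYP-D3(BJ)/def2-SVP in the gas phase. The same change with the treated low modes leaves a barrier of 36.1 kcal/mol in free energy (low modes after Grimme, 1 M) above the separated molecules at ωB97M-V/def2-TZVP//B3LYP-D3(BJ)/def2-SVP in the gas phase.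

Does the level matter? Keep the same geometries and change the level. The barrier in electronic energy above the separated molecules in the gas phase, always with the saddle point and the minima on both sides as optimised at B3LYP-D3(BJ)/def2-SVP, comes to 20.2 kcal/mol at B3LYP-D3(BJ)/def2-SVP, 26.7 kcal/mol at ωB97X-D/6-311+G(d,p), 24.7 kcal/mol at ωB97X-D/def2-SVP and 26.4 kcal/mol at ωB97M-V/def2-TZVP. Set against B3LYP-D3(BJ)/def2-SVP, ωB97X-D/def2-SVP//B3LYP-D3(BJ)/def2-SVP raises the barrier, counted from the separated molecules, by 4.5 kcal/mol, both in electronic energy in the gas phase. In the same way, set against B3LYP-D3(BJ)/def2-SVP, ωB97X-D/6-311+G(d,p)//B3LYP-D3(BJ)/def2-SVP raises the barrier, counted from the separated molecules, by 6.5 kcal/mol, both in electronic energy in the gas phase.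

What happens once a surrounding continuum enters? Going from the gas phase to a conductor-like polarizable continuum model of toluene at B3LYP-D3(BJ)/def2-SVP, in electronic energy, raises the barrier, counted from the separated molecules, by 1.2 kcal/mol. Next, going from the gas phase to the SMD (solvation model based on density) continuum model of toluene at B3LYP-D3(BJ)/def2-SVP, in electronic energy, moves the barrier, counted from the separated molecules, by 0.7 kcal/mol, which counts as about the same. Now change the solvent: going from the gas phase to a conductor-like polarizable continuum model of acetonitrile at B3LYP-D3(BJ)/def2-SVP, in electronic energy, raises the barrier, counted from the separated molecules, by 2.1 kcal/mol. In the other model of that solvent, going from the gas phase to the SMD (solvation model based on density) continuum model of acetonitrile at B3LYP-D3(BJ)/def2-SVP, in electronic energy, raises the barrier, counted from the separated molecules, by 1.6 kcal/mol.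

Where does the step lead? The path ends on a reaction energy in electronic energy between the minima at the two ends of the path at ωB97M-V/def2-TZVP//B3LYP-D3(BJ)/def2-SVP in the gas phase that comes to -55.7 kcal/mol. You also get a reaction energy in electronic energy between the minima at the two ends of the path at B3LYP-D3(BJ)/def2-SVP in the gas phase that comes to -62.0 kcal/mol. Finally you have a reaction energy in electronic energy between the separate, relaxed molecules of the two sides at ωB97M-V/def2-TZVP//B3LYP-D3(BJ)/def2-SVP in the gas phase that comes to -56.0 kcal/mol. The blind forecast of -55.0 kcal/mol for the reaction energy in electronic energy between the separate, relaxed molecules of the two sides at ωB97M-V/def2-TZVP//B3LYP-D3(BJ)/def2-SVP in the gas phase was 1.0 kcal/mol too high, which counts as a hit.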